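`C[N+:9]([B-:7](F)(F)[CH2:8][C:6](C#N)=[CH2:1])=[CH2:2]`

Note to self: one saddle point, five levels.

Start from the drawing. B7 carries two fluorines, and it is bonded to N9 on one side and to the methylene carbon C8 on the other. N9 holds a methyl group and a double bond to the methylene carbon C2. C8 is joined to C6, which bears the cyano group and a double bond to the terminal methylene C1. Formal charges on the left: minus on boron, plus on nitrogen. Drawn out, the step is `C[N+:9]([B-:7](F)(F)[CH2:8][C:6](C#N)=[CH2:1])=[CH2:2]>>C[N:9]([B:7](F)F)[CH2:2][CH2:1][C:6](C#N)=[CH2:8]`.

Read across the arrow. C1-C2 forms and C8-B7 breaks. C6-C8 rises to a double bond, C1-C6 drops to a single bond, and N9-C2 drops to a single bond. The cyano group stays on C6, the fluorines stay on B7 and the methyl group stays on N9. The right side carries no formal charges. The step drawn here, read from left to right, is a transfer of the allyl group from boron to the imine carbon within the adduct of an allylborane with an imine, over a ring of six, giving an aminoborane. At the saddle point the reacting atoms form a ring of six atoms, and its shape is a chair.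

The saddle point and the minima on both sides were optimised at B3LYP-D3(BJ)/def2-SVP in gas phase. Every other level here is a single point on those geometries. So, two questions to keep open. How high is the barrier on these structures? And what do the barrier and the reaction energy read at each of the other levels?

Energies are given in electronic energy at B3LYP-D3(BJ)/def2-SVP in the gas phase and a barrier is counted from the reactant at its lowest located minimum, unless something else is named. The calculation puts the step at a barrier of 10.4 kcal/mol at B3LYP-D3(BJ)/def2-SVP in the gas phase, in electronic energy, above the reactant at its lowest located minimum. For the whole step it has a reaction energy of -20.4 kcal/mol at B3LYP-D3(BJ)/def2-SVP in the gas phase, in electronic energy, between the reactant and the product, each at its lowest located minimum.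

Now one basis set after another, with the functional kept. On those geometries the calculation yields a barrier of 9.8 kcal/mol at B3LYP-D3(BJ)/6-31G(d)//B3LYP-D3(BJ)/def2-SVP in the gas phase, in electronic energy, above the reactant at its lowest located minimum. Beside it stands a reaction energy of -21.0 kcal/mol at B3LYP-D3(BJ)/6-31G(d)//B3LYP-D3(BJ)/def2-SVP in the gas phase, in electronic energy, between the reactant and the product, each at its lowest located minimum. Set against B3LYP-D3(BJ)/def2-SVP, B3LYP-D3(BJ)/6-31G(d)//B3LYP-D3(BJ)/def2-SVP moves the barrier, counted from the reactant at its lowest located minimum, by 0.6 kcal/mol: the two values count as about the same; both barriers are in electronic energy in the gas phase.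

Next, a new functional with a new basis set. On the same geometries the result is a barrier of 9.6 kcal/mol at PBE0-D3(BJ)/def2-TZVP//B3LYP-D3(BJ)/def2-SVP in the gas phase, in electronic energy, above the reactant at its lowest located minimum. The energy of the whole step there is a reaction energy of -21.7 kcal/mol at PBE0-D3(BJ)/def2-TZVP//B3LYP-D3(BJ)/def2-SVP in the gas phase, in electronic energy, between the reactant and the product, each at its lowest located minimum. Set against B3LYP-D3(BJ)/def2-SVP, PBE0-D3(BJ)/def2-TZVP//B3LYP-D3(BJ)/def2-SVP moves the barrier, counted from the reactant at its lowest located minimum, by 0.8 kcal/mol: the two values count as about the same; both barriers are in electronic energy in the gas phase.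

Two single points remain, and they share one functional. One of the pair has a barrier of 13.0 kcal/mol at ωB97X-D/def2-SVP//B3LYP-D3(BJ)/def2-SVP in the gas phase, in electronic energy, above the reactant at its lowest located minimum. With it goes a reaction energy of -22.3 kcal/mol at ωB97X-D/def2-SVP//B3LYP-D3(BJ)/def2-SVP in the gas phase, in electronic energy, between the reactant and the product, each at its lowest located minimum. Set against B3LYP-D3(BJ)/def2-SVP, ωB97X-D/def2-SVP//B3LYP-D3(BJ)/def2-SVP raises the barrier, counted from the reactant at its lowest located minimum, by 2.6 kcal/mol; both barriers are in electronic energy in the gas phase.

The other of the pair has a barrier of 14.4 kcal/mol at ωB97X-D/def2-TZVP//B3LYP-D3(BJ)/def2-SVP in the gas phase, in electronic energy, above the reactant at its lowest located minimum. With it goes a reaction energy of -21.9 kcal/mol at ωB97X-D/def2-TZVP//B3LYP-D3(BJ)/def2-SVP in the gas phase, in electronic energy, between the reactant and the product, each at its lowest located minimum. Set against B3LYP-D3(BJ)/def2-SVP, ωB97X-D/def2-TZVP//B3LYP-D3(BJ)/def2-SVP raises the barrier, counted from the reactant at its lowest located minimum, by 4.0 kcal/mol; both barriers are in electronic energy in the gas phase.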